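Bonds to make in `O=C1CC[N+:4](=[CH2:1])[N-:9]1.C[C:5](CC(F)F)=[O:2]>>C[C@@:5]1(CC(F)F)[CH2:1][N:4]2CCC(=O)[N:9]2[O:2]1`: C1-C5 and N9-O2, the two bonds that form. Nothing drawn breaks outright, but two double bonds go: C1-N4 drops to a single bond, and C5-O2 drops to a single bond. On the left, N4 carries the formal positive charge and N9 the negative one, C1 is the methylene end on N4, and C5 is the carbonyl carbon of the ketone, with a methyl group and a difluoroethyl chain on it. On the right, C5, C1, N4, N9 and O2 make up a new five-membered ring, fused to the ring that was already there.

The step drawn here, read from left to right, is a 1,3-dipolar cycloaddition of an azomethine imine to a carbonyl group. This way round is one of two ways in which these two partners could add; calculation alone does not settle which way such partners take in an experiment.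

The saddle point has the endo shape: the methyl group on C5 points to the side of N4, the dipole's middle atom. It was optimised, along with the minima on both sides, at B3LYP-D3(BJ)/def2-SVP; every other level in these notes is a single point on those geometries. Two things are open. How high is the barrier, and what is the reaction energy? And how far do those two numbers differ from level to level?

The level is B3LYP-D3(BJ)/def2-SVP in the gas phase, the energies are given in electronic energy and a barrier is counted from the separated molecules, unless something else is named. The calculation gives a 17.9 kcal/mol barrier above the separated molecules, in electronic energy at B3LYP-D3(BJ)/def2-SVP in the gas phase. For the step as a whole, it has a reaction energy of 9.3 kcal/mol between the separate, relaxed molecules of the two sides, in electronic energy at B3LYP-D3(BJ)/def2-SVP in the gas phase.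

Now the other levels, one name after another. Start with B3LYP/def2-SVP, which shares its basis set with the geometry's own level. For the saddle point, this single point yields a 26.3 kcal/mol barrier above the separated molecules, in electronic energy at B3LYP/def2-SVP//B3LYP-D3(BJ)/def2-SVP in the gas phase. Across the whole step it yields a reaction energy of 18.6 kcal/mol between the separate, relaxed molecules of the two sides, in electronic energy at B3LYP/def2-SVP//B3LYP-D3(BJ)/def2-SVP in the gas phase. In electronic energy in the gas phase, the change from B3LYP-D3(BJ)/def2-SVP to B3LYP/def2-SVP//B3LYP-D3(BJ)/def2-SVP raises the barrier, counted from the separated molecules, by 8.4 kcal/mol.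

Keep that name and swap the basis set: B3LYP/6-31G(d) is next. Its single point returns a 25.0 kcal/mol barrier above the separated molecules, in electronic energy at B3LYP/6-31G(d)//B3LYP-D3(BJ)/def2-SVP in the gas phase. The two ends of the step stand apart by a reaction energy of 17.4 kcal/mol between the separate, relaxed molecules of the two sides, in electronic energy at B3LYP/6-31G(d)//B3LYP-D3(BJ)/def2-SVP in the gas phase. In electronic energy in the gas phase, the change from B3LYP-D3(BJ)/def2-SVP to B3LYP/6-31G(d)//B3LYP-D3(BJ)/def2-SVP raises the barrier, counted from the separated molecules, by 7.1 kcal/mol.

Then a different name, with a different basis set as well: PBE0-D3(BJ)/def2-TZVP. Here the saddle point comes out with a 21.3 kcal/mol barrier above the separated molecules, in electronic energy at PBE0-D3(BJ)/def2-TZVP//B3LYP-D3(BJ)/def2-SVP in the gas phase. The step as a whole comes out with a reaction energy of 9.1 kcal/mol between the separate, relaxed molecules of the two sides, in electronic energy at PBE0-D3(BJ)/def2-TZVP//B3LYP-D3(BJ)/def2-SVP in the gas phase. In electronic energy in the gas phase, the change from B3LYP-D3(BJ)/def2-SVP to PBE0-D3(BJ)/def2-TZVP//B3LYP-D3(BJ)/def2-SVP raises the barrier, counted from the separated molecules, by 3.4 kcal/mol.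

Last in the round, the saddle point carries an 18.5 kcal/mol barrier above the separated molecules, in electronic energy at ωB97X-D/def2-SVP//B3LYP-D3(BJ)/def2-SVP in the gas phase. For the whole step, the computed value is a reaction energy of 2.8 kcal/mol between the separate, relaxed molecules of the two sides, in electronic energy at ωB97X-D/def2-SVP//B3LYP-D3(BJ)/def2-SVP in the gas phase. In electronic energy in the gas phase, the change from B3LYP-D3(BJ)/def2-SVP to ωB97X-D/def2-SVP//B3LYP-D3(BJ)/def2-SVP moves the barrier, counted from the separated molecules, by 0.6 kcal/mol: the two values count as about the same.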